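Student: In `C[N:9]1[C:6](=O)[CH2:3][C@H:7]1CC#N>>C[N:9]=[C:6]=O.N#CC[CH:7]=[CH2:3]`, which bonds change from left to right?

Tutor: C3-C6 and C7-N9 are the two bonds that break. C3-C7 rises to a double bond, and N9-C6 rises to a double bond. As drawn, from left to right, this step is a [2+2] cycloreversion of a beta-lactam to an alkene and an isocyanate. The reactant `C[N:9]1[C:6](=O)[CH2:3][C@H:7]1CC#N` is that beta-lactam, a four-membered cyclic amide. Its ring nitrogen N9 bears a methyl group, C6 bears the carbonyl oxygen, C3 bears two hydrogens, and C7 bears one hydrogen and a cyanomethyl group, which makes C7 a stereocentre as drawn. The product side holds two separate molecules. The isocyanate `C[N:9]=[C:6]=O` is methyl isocyanate, with N9, C6 and the oxygen in a chain joined by two double bonds. The alkene `[CH2:3]=[CH:7]CC#N` ends in the methylene carbon C3, and its other alkene carbon, C7, carries the cyanomethyl group and is a stereocentre no longer.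

Each reaction energy is the difference between the separate, relaxed molecules of the two sides: what the product side has, less what the reactant side has; the class is one in which one molecule becomes two; everything here is at B3LYP-D3(BJ)/def2-SVP in the gas phase, the geometries and harmonic frequencies too; each species counts as an ideal gas at 1 atm, 298.15 K. This step's reaction energy: 19.9 kcal/mol in electronic energy, 2.9 kcal/mol in free energy; the correction is -17.0 kcal/mol. -14.3 kcal/mol is the entropy term by itself: splitting one molecule into two trades vibration for translation and rotation; zero-point energy and thermal enthalpy make up the other -2.7 kcal/mol of the correction. Class aside, over 8,144 computed steps in which one molecule becomes two, none larger than 24 non-hydrogen atoms, the corrections have their median at -15.1 kcal/mol; -17.1 kcal/mol to -13.3 kcal/mol holds four in five; without a class to go by, the estimate is the electronic reaction energy less 15.1 kcal/mol, give or take 2.0 kcal/mol. The margin is too narrow for some kinds of splitting, though, which take off about 18 kcal/mol. For the 46 steps counted in this class alone the correction has a median of -16.8 kcal/mol and spans -17.9 kcal/mol to -16.2 kcal/mol in four cases of five; the step told here stands inside that range. On a further step of the class the estimate of the reaction energy in free energy is its electronic reaction energy less 16.8 kcal/mol, give or take 1.1 kcal/mol, as far as that range reaches from the median; what the margin covers is the correction's spread, not the error of a reaction energy. For this step the coarser estimate is 4.8 kcal/mol, the computed value 2.9 kcal/mol: 1.9 kcal/mol away, inside the coarser rule's margin of 2.0 kcal/mol. With the class's median instead, 19.9 kcal/mol less 16.8 kcal/mol makes 3.1 kcal/mol, 0.2 kcal/mol away from the computed 2.9 kcal/mol, inside the class's margin of 1.1 kcal/mol; on this step the class's rule is the closer of the two.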